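How high is the barrier of `O=[C:3]([OH:5])[NH:9][CH2:7][CH3:1]>>[NH:9]=[CH2:7].[CH4:1].O=[C:3]=[O:5]`, and what does its transition state look like?

Whoever forecasts this step can see the structures and the bonds that change, and can see no number of the calculation. On the left stands one molecule. C3 carries a doubly bonded oxygen, the hydroxyl oxygen O5 with H5, and N9; N9 carries C7, and C7 carries the methyl carbon C1. On the right stand three molecules. C1-H5 forms, while O5-H5, N9-C3 and C7-C1 break, and C3-O5 and C7-N9 each rise to a double bond. The reacting atoms H5, O5, C3, N9, C7 and C1 form a ring of six atoms at the transition state.

The forecaster reasoned that the saturated methyl carbon C1 was a poor acceptor of hydrogen. It reasoned that a strong carbon-carbon single bond had to break with no radical or ionic stabilisation at C1 or C7, but this is mistaken for C7, where the lone pair of N9 can stabilise a radical or a cation. The forecaster concluded that the step should cost far more than typical ester or carbamate eliminations. The forecaster judged the step net endothermic because three fragments came from one and a carbon-carbon bond was lost. The forecaster reasoned that the transition state should lie on the product side and that it should be late. The forecaster expected C1-H5 to be quite advanced. It expected N9-C3 to be stretched, since the carbon dioxide fragment should separate readily once H5 was leaving.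

Now the calculation, beginning with the height of the step. Barriers are counted from the minimum at the reactant end of the path; unless something else is named they are given in electronic energy, in the gas phase, at ωB97M-V/def2-TZVP//B3LYP-D3(BJ)/def2-SVP. The calculation gives a barrier of 68.0 kcal/mol in electronic energy above the minimum at the reactant end of the path at ωB97M-V/def2-TZVP//B3LYP-D3(BJ)/def2-SVP in the gas phase. The blind forecast of 75.0 kcal/mol for the barrier in electronic energy above the minimum at the reactant end of the path at ωB97M-V/def2-TZVP//B3LYP-D3(BJ)/def2-SVP in the gas phase lies 7.0 kcal/mol over the calculated value. For the overall change the calculation has a reaction energy of 13.2 kcal/mol in electronic energy between the minima at the two ends of the path at ωB97M-V/def2-TZVP//B3LYP-D3(BJ)/def2-SVP in the gas phase.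

The next question is the motion at the saddle point. The saddle point has a single imaginary frequency of 1281i cm-1, and the path runs in one stage. Of the stretching of the four forming and breaking bonds in the imaginary mode, O5-H5 makes up 52%. Of the stretching of the four forming and breaking bonds in the imaginary mode, C1-H5 makes up 45%.

The geometry comes next, bond by bond. The new bond ends up as C1-H5 at 1.10 Å at the product end of the path, and the saddle point has C1-H5 at 1.30 Å at the transition state. The forecast of 1.35 Å for C1-H5 is 0.05 Å longer than the calculated value and counts as a hit. On the oxygen side the path starts with O5-H5 at 0.97 Å at the reactant end of the path, and the saddle point has O5-H5 at 1.35 Å at the transition state. Now the bond between nitrogen and the carboxyl carbon. The path starts with N9-C3 at 1.38 Å at the reactant end of the path, and the saddle point has N9-C3 at 1.50 Å at the transition state. The forecast of 1.95 Å for N9-C3 is 0.45 Å longer than the calculated value. The carbon-carbon bond starts with C7-C1 at 1.53 Å at the reactant end of the path, and the saddle point has C7-C1 at 2.16 Å at the transition state.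

What remains is how far each bond has come. Here the bond orders are of Wiberg's kind, in the IAO basis and the charges are IAO charges, at B3LYP-D3(BJ)/def2-SVP. The migrating hydrogen starts with 0.35 e on H5 at the reactant end of the path, and the saddle point has 0.26 e on H5 at the transition state. Its acceptor starts with -0.40 e on C1 at the reactant end of the path, and the saddle point has -0.58 e on C1 at the transition state. The two bonds to H5 stand at a C1-H5 bond order of 0.50 and an O5-H5 bond order of 0.33. The bond order of N9-C3 at the transition state, 0.84, is larger than that of C7-C1, 0.37. C1-H5 has made 51% of its change in bond order at the transition state, and O5-H5 has made 61% of its change in bond order. N9-C3 has made 27% of its change in bond order, while C7-C1 has made 64% of its change in bond order. On average the four forming and breaking bonds stand at 51% of their change in bond order, and the calculation adds a synchronicity of 0.84 at the transition state. The blind forecast that the transition state would be late does not hold: this is a central transition state.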